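Seeing `OC[C@@H]1[C@@H](O)[C@H](O)[C@@H]([C@H](O)CCCC[C@@H]2CCC[C@]3(CCCO3)O2)[N:1]1CCC[CH2:8][Br:2]>>OC[C@@H]1[C@@H](O)[C@H](O)[C@@H]([C@H](O)CCCC[C@@H]2CCC[C@]3(CCCO3)O2)[N+:1]12CCC[CH2:8]2.[Br-:2]`, the forecaster thought of the price of charge: a neutral molecule would have to give a cation and bromide. The step is a displacement of bromide by an amine of the same chain, which closes a ring. In the reactant N1 carries a chain of four carbons, and C8 at the far end of that chain bears Br2. In the product N1 is a positively charged atom shared by two rings, and the bromide ion stands apart. N1-C8 forms and C8-Br2 breaks.

The forecaster reasoned that separating charge should be the main cost of this step. The forecaster judged that several features should offset that cost. It reasoned that the carbon-bromine bond should be weak and that bromide should be a good leaving group. The forecaster thought that a primary carbon should be easy to reach. The forecaster assumed that the tether would ease the entropy penalty. The forecaster thought the nitrogen should be a fairly basic amine, while its branched ring neighbours and the hydroxyl groups should weaken its attack. The forecaster expected the largest local help from the hydroxyl groups near nitrogen. These could turn toward the departing bromide and should steady the developing anion. The forecaster concluded that the barrier should stand clearly below what a bare amino bromide would need. The forecaster pictured a transition state with a strongly stretched carbon-bromine bond and a forming nitrogen-carbon bond. It expected the short tether to bend the attack slightly off linear and to change those two distances only slightly.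

OrbMol v2 (a neural network potential) produced both energies and geometries. Throughout, gas-phase free energy (low modes after Grimme, at 298 K and 1 atm) is meant, counted from the reactant-side minimum, if nothing else is said. For this ring closure the computation returns a barrier of 27.9 kcal/mol. The blind guess of 22.0 kcal/mol for the barrier was 5.9 kcal/mol too low. Beside it stands a 1.4 kcal/mol reaction energy, between the minima at either end, with the products still together as an ion pair. The barrier rests on a single starting conformer.

The question of geometry opens with two reference lengths, C8-Br2 at 1.95 Å at the start of the path and N1-C8 at 1.52 Å at the end of the path. The forming bond comes in with N1-C8 measuring 2.06 Å at the transition state. The guess of 2.05 Å for N1-C8 came out 0.01 Å too short. GFN2-xTB provided the bond orders, of Wiberg's kind. On that measure the forming bond carries a bond order of 0.31 for N1-C8 at the saddle point, and the breaking bond carries a bond order of 0.57 for C8-Br2. For the breaking bond the optimised structure has C8-Br2 of length 2.49 Å at the transition state. The forecast of 2.55 Å for C8-Br2 was 0.06 Å too long. The potential imitates ωB97M-V with def2-TZVPD. The reaction energy is uphill only because nothing solvates the ions in the gas phase: in a polar solvent such a ring closure runs downhill, to the ammonium salt.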